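`C1(S(=O)(=O)c2[cH:9][cH:6][c:4](Oc3ccc(cc3)OCC)cc2)(CCN(CC1)C1CC1)C(=O)NO.[C:8](F)(F)F`

What barrier and what C6-C8 distance at the saddle point belong to the step `C1(S(=O)(=O)c2[cH:9][cH:6][c:4](Oc3ccc(cc3)OCC)cc2)(CCN(CC1)C1CC1)C(=O)NO.[C:8](F)(F)F>>c1cc(OCC)ccc1O[C:4]1=CC=C(S(C2(CCN(C3CC3)CC2)C(=O)NO)(=O)=O)[CH:9][C@@H:6]1[C:8](F)(F)F`? The forecaster pictured the trifluoromethyl radical attacking C6 of the substrate and reasoned that a strong carbon-carbon bond would form, so the step should be clearly exothermic. The forecaster concluded that the transition state should be early. What happens here is an attack of a small carbon radical at a carbon of a six-membered aromatic ring. As drawn, C4 bears the ether oxygen, C6 and C9 follow it around the ring, and the next ring carbon bears the sulfonyl group. One bond forms, C6-C8, and none breaks. In the drawn product, C4-C6 and C6-C9 are single bonds, C6 carries the trifluoromethyl group, and C9 carries the unpaired electron.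

The forecaster thought the trifluoromethyl radical highly reactive and strongly electrophilic. It reasoned that such a radical would add readily even to an unsubstituted ring. The ether oxygen on C4 should donate electron density into C6, which should suit the polar character of the attack. The sulfonyl group should withdraw density from the ring as a whole. Its effect at C6 should come mainly through induction and should offset only part of the oxygen's help. The forecaster reasoned that dispersion and electrostatic attraction between the radical and the large substrate should stabilize the transition state somewhat. The barrier at this site should be below that of the unactivated parent ring but positive. The forecaster expected the forming C6-C8 bond to stay long at so early a transition state, beyond a normal single bond.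

Now the calculation. Both energies and geometries were produced by OrbMol v2, a neural network potential. Values are gas-phase electronic energy, measured from the isolated molecules. For the energy of the step as a whole, the calculation gives a reaction energy that comes to -23.6 kcal/mol between the isolated, relaxed molecules of both sides. The climb to the saddle point comes out as a barrier of 2.4 kcal/mol. The blind guess of 2.5 kcal/mol for the barrier lies 0.1 kcal/mol over the calculated value. The barrier rests on a single initial conformer.

Next come the ring bonds at the attacked carbon. The bond toward the oxygen-bearing carbon appears as C4-C6 at 1.39 Å at the reactant end of the path, then C4-C6 at 1.42 Å at the saddle, then C4-C6 at 1.50 Å at the end of the path. The other ring bond shows C6-C9 measuring 1.38 Å at the path's start, then C6-C9 at 1.41 Å at the saddle point, then C6-C9 at 1.50 Å in the path's last minimum. The new bond itself comes to C6-C8 at 1.54 Å at the end of the path. The same pair of atoms shows C6-C8 at 2.19 Å in the transition structure. The forecast of 2.35 Å for C6-C8 is 0.16 Å longer than the calculated value. The potential stands in for ωB97M-V in def2-TZVPD. To match DFT on similar steps, the energy of the separated reactants was raised by four tenths of a kcal/mol.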